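`C[CH-:6][S@@+:9](C)[C:2](C)(C)[CH3:3]>>C[CH2:6][S:9]C.C[C:2](C)=[CH2:3]`

`C[S@+:9]([CH-:6]c1ccco1)[C:2](C)(C)[CH3:3]>>C[S:9][CH2:6]c1ccco1.C[C:2](C)=[CH2:3]`

The pair shown is made of two reactions of a single class: each time, from left to right as drawn, an alpha',beta elimination of a free sulfonium ylide over five centres, the ylide carbon taking the beta hydrogen, giving an alkene and a sulfide.

Common to the methyl member and the 2-furyl member are a methyl group and a tert-butyl group on S9; C2 is the quaternary carbon of the tert-butyl group, and C3 is the one of its three methyl carbons that bears H3. The left-hand side of each reaction is a single molecule, a sulfonium ylide: S9 carries the formal positive charge, and C6, bonded to S9, carries the formal negative charge. The right-hand side of each holds two uncharged molecules, a sulfide and an alkene, and the alkene is one and the same molecule in both members. The right-hand side has a new bond, H3-C6, and C3-C2 rises to a double bond. H3-C3 and C2-S9 are gone. The one group that is changed is the substituent on C6: a methyl group in the methyl member, a 2-furyl group in the 2-furyl member. On both sides of each reaction, this group sits directly on C6, an atom whose bonds change, and on the right-hand side it belongs to the sulfide.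

Neither the kind of energy nor the level changes: each number is an electronic reaction energy at B3LYP-D3(BJ)/def2-SVP; both reaction energies are defined alike: the difference between the separate, relaxed molecules of the two sides, with the left-hand side subtracted; the same structures, those optimised in the gas phase, are used in both media; reaction energies are ranked with their signs, the more negative being the lower, and not ranked at 1.0 kcal/mol or less apart.

The methyl member has a reaction energy of -33.1 kcal/mol in the gas phase, the 2-furyl member one of -20.7 kcal/mol, so that the methyl member lies 12.4 kcal/mol lower.

In a conductor-like polarizable continuum model of acetonitrile the methyl member shows a reaction energy of -33.4 kcal/mol, the 2-furyl member one of -20.9 kcal/mol: a difference of 12.5 kcal/mol, and the methyl member lies lower.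

The difference, the 2-furyl member's reaction energy less the methyl member's, is itself a reaction energy: that of a formal exchange, the 2-furyl member's reaction run forwards and the methyl member's run backwards.

The shifts from the gas phase to the conductor-like model of acetonitrile are -0.3 kcal/mol (the methyl member) and -0.2 kcal/mol (the 2-furyl member); with its sign, the difference is +12.4 kcal/mol before and +12.5 kcal/mol after the change, 0.1 kcal/mol apart.

For 45 counted pairs from 38 reactions of the class, this change of medium shifts a reaction energy by 0.8 kcal/mol and the difference within a pair by 0.5 kcal/mol, median sizes; in eight pairs out of ten the difference changes by at most 1.0 kcal/mol; 33 pairs can be ranked in the gas phase, and in the conductor-like model of acetonitrile the ranking is unchanged in 32, reversed in none and lost, as too close, in 1; this pair is one of the pairs counted for the class.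

If a further pair from the class is to be judged, estimate the difference in the conductor-like model of acetonitrile by the one in the gas phase; eight times out of ten the two lie within 1.0 kcal/mol; in 32 of the 33 ranked pairs the lower member stays the same; for a single reaction energy the median shift is 0.8 kcal/mol: above a difference's 0.5 kcal/mol, yet under twice that; agreement between the two settings is counted; the accuracy of the continuum model is a separate matter.

The rule, applied to this pair, misses by 0.1 kcal/mol, within the 1.0 kcal/mol allowed; the methyl member stays the lower member, in the gas phase and in the conductor-like model of acetonitrile.

How often such an estimate holds was counted on some computed cases of the class; for further cases it may hold less often.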